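A: Read the reactant, `C[C:2](O)([CH:5]=O)[CH:4](C)C`, as drawn. C2 carries a methyl group, a hydroxyl group, the formyl carbon C5 and C4. C4 carries two methyl groups and H4.

B: And the products?

A: `C[C:2](O)=[C:4](C)C` and `O=[CH2:5]`. C2-C5 breaks, C4-H4 breaks, and C5-H4 forms. C2-C4 rises to a double bond. At the saddle point the reacting atoms C2, C4, H4 and C5 form a ring of four atoms.

B: What would one expect from the structures alone?

A: The forecaster reasoned that a four-centre elimination should have a high barrier. It thought that the hydroxyl group on C2 would stabilise whatever character builds there as the formyl carbon departs. The forecaster argued that the full substitution at C2 should weaken C2-C5, and it reasoned that the formyl fragment would be a stable leaving unit. It expected the tertiary position of H4 and the substituted double bond of the product to bring the barrier down somewhat.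

B: And the geometry?

A: The forecaster pictured the formyl group as largely detached from C2 at the saddle point. It expected H4 to be only partly handed over to C5, with a long contact between them. C2-C5 should then be further along than C5-H4.

Bond orders (Wiberg, IAO basis) and IAO charges are ours, at B3LYP-D3(BJ)/def2-SVP on the geometries of the RGD1 data set. The saddle point and the energies are that set's own: electronic energies at B3LYP-D3/TZVP in the gas phase, each side as the set optimised it, each molecule on its own. The set assigned the saddle point to this reaction with a trained classifier, and it reports no path followed from it at a DFT level.

B: How long are the three bonds in that ring?

A: The optimised saddle point has lengths of 1.22 Å for C5-H4 and 1.71 Å for C4-H4 and 1.67 Å for C2-C5 at the transition state.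

B: So what of the two forecast distances?

A: For the bond to hydrogen, the forecast of 1.55 Å for C5-H4 is 0.33 Å longer than the calculated value. The forecast of 2.30 Å for C2-C5 is 0.63 Å longer than the calculated value.

B: Do the bond orders go with the lengths?

A: They give a C5-H4 bond order of 0.66 and a C2-C5 bond order of 0.72. On the hydrogen's old bond against the carbon-carbon bond: the bond order of C4-H4 at the transition state, 0.20, is smaller than that of C2-C5, 0.72.

B: How far has each bond come?

A: In shares of change, C4-H4 has made 79% of its change in bond order at the transition state, and C2-C5 has made 24% of its change in bond order. Comparing the carbon-carbon bond with the new bond to H4, the forecast that C2-C5 would be further along than C5-H4 at the transition state does not hold: at the transition state, C2-C5 is less advanced than C5-H4; by the shares of their change, 72% for C5-H4 and 24% for C2-C5.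

B: And the new double bond?

A: The calculation finds a C2-C4 bond order of 1.07.

B: Where does the saddle point stand between the two sides?

A: On average the three forming and breaking bonds stand at 58% of their change in bond order, and the transition state is central.

B: How high is the barrier?

A: The computed energies show a barrier above the reactant that comes to 66.2 kcal/mol. As to the height, the blind forecast of 80.0 kcal/mol for the barrier lies 13.8 kcal/mol over the calculated value.

B: How do the two sides compare?

A: The products come with a reaction energy that comes to 27.5 kcal/mol.

B: And the way back?

A: That leaves a reverse barrier of 38.7 kcal/mol above the separate products.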